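Bonds to make and break in `[F:7][C:6][F:1].CC(C)[C:2]#[C:3]c1ccccc1>>CC(C)[C:2]1=[C:3](c2ccccc2)[C@:6]1([F:7])[F:1]`: C6-C2 and C6-C3 are the two that form, and the drawing shows none breaking. As drawn, from left to right, this step is an addition of a singlet carbene to an alkyne (a cyclopropene forms).

On the left stand two separate molecules. One is difluorocarbene, a single carbon, C6, that carries the fluorines F7 and F1 and has no other neighbour. The other is an alkyne with a triple bond between C2 and C3. C2 bears an isopropyl group, C3 bears a phenyl ring, and neither carries a hydrogen. The two alkyne carbons thus carry different groups. On the right stands a single molecule, a cyclopropene, holding every atom of both molecules with nothing split off. Its three-membered ring is made of C2, C3 and C6. C2-C3 is drawn double in that ring and triple on the left. C6 has four neighbours on this side: C2, C3, F7 and F1, and it bears no hydrogen. C2 is bonded to C3, C6 and the central carbon of the isopropyl group, and C3 to C2, C6 and the phenyl ring.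

Both levels are run on one set of geometries, from B3LYP-D3(BJ)/def2-SVP; all energies are electronic energies in the gas phase; reaction energies are differences between the separate, relaxed molecules of the two sides. This step's reaction energy reads -53.5 kcal/mol at B3LYP/def2-SVP and -58.3 kcal/mol at B3LYP-D3(BJ)/def2-SVP: a shift of -4.8 kcal/mol. Among the 239 steps counted for this class, the median shift is -4.7 kcal/mol, with eight of ten between -7.8 kcal/mol and -3.3 kcal/mol; among those counted, this step lies inside that span. Given a further step of the class, the reaction energy at B3LYP-D3(BJ)/def2-SVP is estimated as the one at B3LYP/def2-SVP less 4.7 kcal/mol, with a margin of 3.1 kcal/mol (how far that span reaches from its median); that margin is on the change of level alone. On this step: -53.5 kcal/mol less 4.7 kcal/mol gives -58.2 kcal/mol, where B3LYP-D3(BJ)/def2-SVP gives -58.3 kcal/mol, a gap of 0.1 kcal/mol, inside the margin. With the geometries unchanged, a better level, ωB97M-V/def2-TZVP, gives this step a reaction energy of -52.2 kcal/mol.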